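`N#Cc1ccc([C@@H:5]2[CH:2]=[CH:1][CH2:9][O:3][S@@:8]2=O)cc1`

Let us start with what sits on the reacting atoms. C5 carries the para-cyanophenyl ring and one hydrogen, and it is bonded to S8 and C2. S8 bears an oxo group and is joined to O3. O3 is joined to the methylene carbon C9. C1 and C2 share the ring's double bond, and those six atoms make up the ring. Here is the step on the board: `N#Cc1ccc([C@@H:5]2[CH:2]=[CH:1][CH2:9][O:3][S@@:8]2=O)cc1>>N#Cc1ccc(/[CH:5]=[CH:2]/[CH:1]=[CH2:9])cc1.O=[S:8]=[O:3]`. As drawn, from left to right, this step is a retro-hetero-Diels-Alder loss of sulfur dioxide from a sultine to a diene.

Reading the two sides, we see C5-S8 and C9-O3 break. C5-C2 and C1-C9 rise to double bonds, C2-C1 drops to a single bond, and O3-S8 gains double-bond character.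

What could one foresee from this drawing? The forecaster reasoned that partial radical or cationic character should build at C5. It reasoned that the para-cyanophenyl ring should spread that density. It thought the C5-S8 bond weak and long. The forecaster concluded that these features should ease the climb. The forecaster argued that a strong new sulfur-oxygen double bond and a conjugated diene should pay for the two broken bonds. The forecaster judged that the balance should be slightly uphill in electronic energy.

How high is the climb? We fix our terms first: what follows is electronic energy at ωB97M-V/def2-TZVP on geometries from B3LYP-D3(BJ)/def2-SVP in the gas phase wherever nothing else is named, with each barrier counted from the reactant at its lowest located minimum. The calculation places the saddle point at a 24.0 kcal/mol barrier in electronic energy above the reactant at its lowest located minimum at ωB97M-V/def2-TZVP//B3LYP-D3(BJ)/def2-SVP in the gas phase. The blind forecast of 26.0 kcal/mol for the barrier in electronic energy above the reactant at its lowest located minimum at ωB97M-V/def2-TZVP//B3LYP-D3(BJ)/def2-SVP in the gas phase came out 2.0 kcal/mol too high, which counts as a hit.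

Now we walk along the kinds of energy. The first rung shows a 22.1 kcal/mol barrier in electronic energy with zero-point energy above the reactant at its lowest located minimum at ωB97M-V/def2-TZVP//B3LYP-D3(BJ)/def2-SVP in the gas phase. The next rung carries a 22.4 kcal/mol barrier in enthalpy above the reactant at its lowest located minimum at ωB97M-V/def2-TZVP//B3LYP-D3(BJ)/def2-SVP in the gas phase. Then we reach a 21.8 kcal/mol barrier in free energy (harmonic, 1 atm) above the reactant at its lowest located minimum at ωB97M-V/def2-TZVP//B3LYP-D3(BJ)/def2-SVP in the gas phase. The treatment of the low modes brings us to a 21.8 kcal/mol barrier in free energy (low modes after Grimme, 1 atm) above the reactant at its lowest located minimum at ωB97M-V/def2-TZVP//B3LYP-D3(BJ)/def2-SVP in the gas phase.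

A standard state is the reference pressure or concentration at which the free energy of each species is quoted, and for dissolved species the convention is a molar concentration. Changing that reference gives a 21.8 kcal/mol barrier in free energy (harmonic, 1 M) above the reactant at its lowest located minimum at ωB97M-V/def2-TZVP//B3LYP-D3(BJ)/def2-SVP in the gas phase. Both changes at once leave a 21.8 kcal/mol barrier in free energy (low modes after Grimme, 1 M) above the reactant at its lowest located minimum at ωB97M-V/def2-TZVP//B3LYP-D3(BJ)/def2-SVP in the gas phase.

Where does the count begin? So far the zero has been the reactant at its lowest located minimum. The minimum at the reactant end of the path is a starting point of its own. From there we read a 24.0 kcal/mol barrier in electronic energy above the minimum at the reactant end of the path at ωB97M-V/def2-TZVP//B3LYP-D3(BJ)/def2-SVP in the gas phase.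

Where does the step lead? The path shows a reaction energy of 3.8 kcal/mol in electronic energy between the minima at the two ends of the path at ωB97M-V/def2-TZVP//B3LYP-D3(BJ)/def2-SVP in the gas phase. The calculation also has a reaction energy of 6.0 kcal/mol in electronic energy between the minima at the two ends of the path at B3LYP-D3(BJ)/def2-SVP in the gas phase. The products stand at a reaction energy of 6.0 kcal/mol in electronic energy between the separate, relaxed molecules of the two sides at ωB97M-V/def2-TZVP//B3LYP-D3(BJ)/def2-SVP in the gas phase. The blind forecast of 3.0 kcal/mol for the reaction energy in electronic energy between the separate, relaxed molecules of the two sides at ωB97M-V/def2-TZVP//B3LYP-D3(BJ)/def2-SVP in the gas phase came out 3.0 kcal/mol too low.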